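Bonds to make and break, read off `[CH2:4]=[S+:5][O-:1].FC(F)(F)c1ccc([C:7]#[CH:3])cc1>>FC(F)(F)c1ccc([C:7]2=[CH:3][O:1][S:5][CH2:4]2)cc1`: C4-C7 and O1-C3 form, and none is drawn as breaking. The step drawn here, read from left to right, is a 1,3-dipolar cycloaddition of a sulfine (a thiocarbonyl oxide) to an alkyne. The sulfine is a chain of three atoms: the methylene carbon C4, double-bonded to S5, and O1, singly bonded to S5. S5 carries the formal plus charge and O1 the formal minus charge. C4 has two hydrogens, and S5 has no further substituent. The alkyne is a terminal one. C3 is its end carbon, with one hydrogen, and C7 is its inner carbon, attached to a benzene ring that has a trifluoromethyl group in the para position. The new bonds join the two ends of the chain to the two alkyne carbons: C4, the carbon end, goes to C7, the carbon that bears the benzene ring, and O1, the oxygen end, goes to C3, the carbon that bears the hydrogen. C4-S5 drops to a single bond. C7-C3 drops to a double bond. The product holds a five-membered ring of three carbons, one sulfur and one oxygen, with C7 and C3 as its alkene carbons. In that ring O1 is bonded to S5 and C3, and C4 is bonded to S5 and C7. The formal charges are gone, with S5 and O1 both neutral as drawn. One level serves throughout, B3LYP-D3(BJ)/def2-SVP, and the energies are electronic; every structure stays as optimised in the gas phase; a solvent model changes the energy alone; a barrier is counted from the separated molecules. In the gas phase this step's barrier is 13.0 kcal/mol; in a conductor-like polarizable continuum model of acetonitrile it is 15.9 kcal/mol: the change of medium shifts the barrier by +2.9 kcal/mol. Looking at all 695 counted steps of this class, the same change of medium shifts the barrier by +3.1 kcal/mol in the median, and by +1.5 kcal/mol to +4.2 kcal/mol in eight of ten; this step, itself counted, lies within that span. When a further step of the class is taken up, the class's rule gives that step's barrier in the conductor-like model of acetonitrile as the one in the gas phase plus 3.1 kcal/mol; the margin on that is 1.6 kcal/mol, the span's greatest distance from the median; the margin is on the shift alone, not on how true the continuum model is; with 1.6 kcal/mol of margin on 3.1 kcal/mol, eight cases of ten share the sign of the shift, while its size runs from +1.5 kcal/mol to +4.2 kcal/mol. On the present step 13.0 kcal/mol plus 3.1 kcal/mol comes out at 16.1 kcal/mol; the barrier computed in the conductor-like model of acetonitrile is 15.9 kcal/mol, a distance of 0.2 kcal/mol, inside the margin; with nothing added the gap would be 2.9 kcal/mol. A basis as small as def2-SVP describes oxidised sulfur poorly. This step's gas-phase barrier is better taken from ωB97M-V/def2-TZVP, which on the same geometries gives 23.3 kcal/mol.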